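Which quantity moves from member to member along with the barrier, when nine molecules differ in one group on one carbon?

I begin with one member and read it: `N#Cc1ccc([C@@H:5]2[CH:3]=[CH:2][CH2:4][C:6](=O)[O:8]2)cc1>>N#Cc1ccc(/[CH:5]=[CH:3]\[CH:2]=[CH2:4])cc1.O=[C:6]=[O:8]`. The reactant `N#Cc1ccc([C@@H:5]2[CH:3]=[CH:2][CH2:4][C:6](=O)[O:8]2)cc1` holds one lactone ring of six atoms as drawn. Going round that ring I pass C5, C3, C2, C4, C6 and O8. C6 also carries a carbonyl oxygen. C2 and C3 share the double bond of the ring. C4 is the methylene carbon between that double bond and C6. C5 holds O8, one hydrogen and the group that varies.

Now the bond changes, one at a time. C4-C6 breaks. C5-O8 breaks. Those two breaks open the ring at two places and free C6 with both of its oxygens. That fragment is `O=[C:6]=[O:8]`. O8-C6 rises to a double bond. C2-C3 drops to a single bond. C4-C2 rises to a double bond. C3-C5 rises to a double bond. The carbons C5, C3, C2 and C4 stay joined as a chain, and that chain is the diene `C=C/C=C\c1ccc(C#N)cc1`. I check the other eight members against this reading. Each carries the same labels and each breaks the same two bonds.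

What differs? One group, and it stands on C5. The variation therefore sits on a reacting atom, right beside O8. I sort the nine by what is bonded to C5. Six members put a ring there: 4-cyanophenyl, 4-(trifluoromethyl)phenyl, pentafluorophenyl, 4-(methoxycarbonyl)phenyl, 4-pyridyl and 4-fluorophenyl. Five of those rings are benzene rings. Four of the five have one group opposite the point of attachment: cyano, trifluoromethyl, methoxycarbonyl or fluorine. Pentafluorophenyl has a fluorine on each of its five free ring positions, as `O=[C:6]1[CH2:4][CH:2]=[CH:3][C@@H:5](c2c(F)c(F)c(F)c(F)c2F)[O:8]1` shows. In 4-pyridyl the atom opposite the attachment is a ring nitrogen, as in `O=[C:6]1[CH2:4][CH:2]=[CH:3][C@@H:5](c2ccncc2)[O:8]1`. The other three members put an open group on C5. In `CC(C)(C)[C@@H]1C=CCC(=O)O1` that is tert-butyl, a carbon with three methyl groups. In `O=C1CC=C[C@@H](C(F)(F)F)O1` it is trifluoromethyl, a carbon with three fluorines. In `O=C1CC=C[C@H](C(=O)C(F)(F)F)O1` it is trifluoroacetyl, a carbonyl carbon with a trifluoromethyl group on it.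

How high is the climb for each? To put heights on these I need a convention, and I fix it now. The level is ωB97M-V/def2-TZVP//B3LYP-D3(BJ)/def2-SVP in the gas phase and the energies are given in electronic energy, unless something else is named; a barrier is counted from the reactant at its lowest located minimum. I set the members side by side in pairs, one ring against one open group to begin with. The barrier in electronic energy above the reactant at its lowest located minimum at ωB97M-V/def2-TZVP//B3LYP-D3(BJ)/def2-SVP in the gas phase for the trifluoroacetyl member, 50.6 kcal/mol, is higher than that for the 4-cyanophenyl member, 46.1 kcal/mol. Now two ring-bearing members. The barrier in electronic energy above the reactant at its lowest located minimum at ωB97M-V/def2-TZVP//B3LYP-D3(BJ)/def2-SVP in the gas phase for the pentafluorophenyl member, 48.5 kcal/mol, is higher than that for the 4-(trifluoromethyl)phenyl member, 45.9 kcal/mol. The ester-bearing ring stands alone for a moment, and the calculation gives a barrier for the 4-(methoxycarbonyl)phenyl member of 45.5 kcal/mol in electronic energy above the reactant at its lowest located minimum at ωB97M-V/def2-TZVP//B3LYP-D3(BJ)/def2-SVP in the gas phase. Next I take two open groups. The barrier in electronic energy above the reactant at its lowest located minimum at ωB97M-V/def2-TZVP//B3LYP-D3(BJ)/def2-SVP in the gas phase for the tert-butyl member, 55.4 kcal/mol, is lower than that for the trifluoromethyl member, 57.4 kcal/mol. The two remaining rings make the final pair. The barrier in electronic energy above the reactant at its lowest located minimum at ωB97M-V/def2-TZVP//B3LYP-D3(BJ)/def2-SVP in the gas phase for the 4-fluorophenyl member, 44.8 kcal/mol, is lower than that for the 4-pyridyl member, 46.7 kcal/mol. Stepping back, I note a range of 12.6 kcal/mol between the lowest and the highest value of the barrier in electronic energy above the reactant at its lowest located minimum at ωB97M-V/def2-TZVP//B3LYP-D3(BJ)/def2-SVP in the gas phase in the series.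

I have the heights. Now I test one other quantity at a time, and I begin with the two ends of the reaction. Now the reaction energies. In rising order of the reaction energy in electronic energy between the separate, relaxed molecules of the two sides at ωB97M-V/def2-TZVP//B3LYP-D3(BJ)/def2-SVP in the gas phase: the trifluoroacetyl member, -2.9 kcal/mol; the 4-cyanophenyl member, 0.1 kcal/mol, and the 4-(methoxycarbonyl)phenyl member, 0.4 kcal/mol, and the 4-(trifluoromethyl)phenyl member, 0.4 kcal/mol, and the pentafluorophenyl member, 0.4 kcal/mol, and the 4-pyridyl member, 0.5 kcal/mol, and the 4-fluorophenyl member, 0.8 kcal/mol, about the same; the trifluoromethyl member, 3.4 kcal/mol; the tert-butyl member, 8.1 kcal/mol. Does the reaction energy go along with the barrier here? Among the nine members, in fourteen of the twenty-one pairs that differ in both, the lower barrier in electronic energy above the reactant at its lowest located minimum at ωB97M-V/def2-TZVP//B3LYP-D3(BJ)/def2-SVP in the gas phase goes with the lower reaction energy between the separate, relaxed molecules of the two sides, in the other seven with the higher: the two do not go one way together; in nine further pairs the barrier differs though the reaction energy does not.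

Next I turn to the transition state itself. I fix my terms for it. Bond orders are Wiberg bond orders in the IAO basis and charges are IAO charges, at B3LYP-D3(BJ)/def2-SVP. Where on the path does the saddle point sit? The transition state is central in all nine members. Which of the two breaking bonds has come further? I take one ring-bearing member and one open group. At the transition state of the 4-cyanophenyl member, C5-O8 is further along than C4-C6, and at the transition state of the tert-butyl member, C5-O8 is further along than C4-C6. The optimised structures carry C4-C6 at 1.78 Å and C5-O8 at 2.23 Å at the transition state of the 4-cyanophenyl member and C4-C6 at 1.79 Å and C5-O8 at 2.31 Å at the transition state of the tert-butyl member. I ask the same for the two fluorinated open groups. At the transition state of the trifluoromethyl member, C4-C6 is less advanced than C5-O8, with C4-C6 at 1.82 Å and C5-O8 at 2.15 Å at the transition state of the trifluoromethyl member. At the transition state of the trifluoroacetyl member, C4-C6 is less advanced than C5-O8, with C4-C6 at 1.73 Å and C5-O8 at 2.20 Å at the transition state of the trifluoroacetyl member.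

That leaves the charges, and I commit to the two atoms of the bond C5-O8. O8 comes first in my reading. In rising order of the charge on O8 at the transition state: the tert-butyl member, -0.47 e, and the 4-fluorophenyl member, -0.46 e, and the 4-(methoxycarbonyl)phenyl member, -0.45 e, and the 4-(trifluoromethyl)phenyl member, -0.45 e, and the 4-cyanophenyl member, -0.45 e, and the 4-pyridyl member, -0.45 e, and the pentafluorophenyl member, -0.45 e, about the same; the trifluoroacetyl member, -0.42 e, and the trifluoromethyl member, -0.42 e, about the same.

Now C5, the atom that bears the group. I go through the members three at a time. The calculation places a charge of 0.04 e on C5 at the transition state of the 4-cyanophenyl member, a charge of 0.04 e on C5 at the transition state of the 4-(trifluoromethyl)phenyl member and a charge of 0.03 e on C5 at the transition state of the pentafluorophenyl member. The next three rings show a charge of 0.04 e on C5 at the transition state of the 4-(methoxycarbonyl)phenyl member, a charge of 0.04 e on C5 at the transition state of the 4-pyridyl member and a charge of 0.04 e on C5 at the transition state of the 4-fluorophenyl member. Then I read the open groups: a charge of 0.06 e on C5 at the transition state of the tert-butyl member, a charge of -0.02 e on C5 at the transition state of the trifluoromethyl member and a charge of -0.02 e on C5 at the transition state of the trifluoroacetyl member. Does the charge on C5 at the transition state go along with the barrier here? Among the nine members, in thirteen of the fifteen pairs that differ in both, the lower barrier in electronic energy above the reactant at its lowest located minimum at ωB97M-V/def2-TZVP//B3LYP-D3(BJ)/def2-SVP in the gas phase goes with the more positive charge on C5 at the transition state, in the other two with the more negative; in fifteen further pairs the barrier differs though that charge does not.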